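Let us put the reaction on the board as drawn: `C/[C:7](N)=[C:6](\C)[CH2:9][CH:8]=O>>C[C:7](N)([CH:8]=O)[C:6](C)=[CH2:9]`. Which of the two bonds to the aldehyde carbon, the one that breaks or the one that forms, has come further at the transition state?

We read the left side. The chain carries an aldehyde whose carbonyl carbon is C8. C8 is bonded to the methylene carbon C9, and C9 is bonded to C6, an alkene carbon that also bears a methyl group. C6 is doubly bonded to C7, which bears a methyl group and the amino group. On the right side the formyl group sits on C7, which now has four single bonds, and C9 is a terminal methylene carbon. So the formyl group changes its place from one end of a three-carbon unit to the other. C7-C8 forms and C9-C8 breaks. C9-C6 rises to a double bond and C7-C6 drops to a single bond. At the transition state the reacting atoms C6, C7, C8 and C9 make a ring of four atoms.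

We begin with the bonds.

In the order reactant end of the path, transition state, product end, the bonds that change have these Wiberg orders (IAO basis, at B3LYP-D3(BJ)/def2-SVP): C7-C8 0.02, 0.26, 0.92; C9-C8 0.98, 0.34, 0.03; C9-C6 0.99, 1.17, 1.89; C7-C6 1.70, 1.14, 0.95.

Both bonds that form or break end on C8, the carbonyl carbon, one from the methylene carbon and one from the carbon with the amino group. In the calculation, of the bonds that form or break, C9-C8, which breaks, has come furthest at the transition state, 68% of its change in bond order, and C7-C8, which forms, least, 27%. What does the motion over the saddle point look like? Here the transition state has a single imaginary frequency of 276i cm-1; of the stretching of the two forming and breaking bonds in that mode C9-C8 makes up the largest share, 71%.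

Now we turn to the atoms, and we keep the same three places on the path.

Reactant end of the path, transition state, product end: in that order, the labelled atoms' IAO charges, at B3LYP-D3(BJ)/def2-SVP, in e: C8 0.27, 0.21, 0.26; C9 -0.29, -0.43, -0.31; C6 -0.08, 0.03, 0.02; C7 0.11, 0.12, 0.09.

Where does C9 stand in between, the carbon that is a methylene next to the aldehyde on the left and the end of the alkene on the right? The computed charges show that C9 is more negative at the transition state than at either end of the path: by 0.14 e than at the reactant end, by 0.12 e than at the product end. Its neighbour C6 is the central carbon of the three-carbon unit, with a methyl group on it and with C7 on its other side. For this set of atoms, among the labelled atoms C6 has become more positive by 0.11 e on the way to the transition state, more than any other.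

What remains is the height of the saddle point with its ring of four atoms. For this step we find a 53.4 kcal/mol barrier in electronic energy above the minimum at the reactant end of the path at ωB97M-V/def2-TZVP//B3LYP-D3(BJ)/def2-SVP in the gas phase.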